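`CC(=O)O[C:6]([CH:3]=[CH2:9])=[CH2:1].N#C[C:8]#[CH:7]>>CC(=O)O[C:6]1=[CH:3][CH2:9][C:8](C#N)=[CH:7][CH2:1]1`

`CC(C)(C)[C:6]([CH:3]=[CH2:9])=[CH2:1].N#C[C:8]#[CH:7]>>CC(C)(C)[C:6]1=[CH:3][CH2:9][C:8](C#N)=[CH:7][CH2:1]1`

The two reactions shown share their class: either one, taken from left to right as drawn, is a Diels-Alder reaction with an alkyne as the dienophile.

Both reactions use the same alkyne, with the triple bond C8-C7 and a cyano group on C8, and both build a ring of six carbons. The left-hand side of each reaction holds two separate molecules: that alkyne and an open chain of four carbons, running C1, C6, C3, C9, with double bonds at C6-C1 and C9-C3. The right-hand side holds one molecule, the six-membered carbon ring.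

Two new single bonds close that ring: C9-C8 and C1-C7. No bond breaks outright. C9-C3 drops to a single bond, C6-C1 drops to a single bond, and C3-C6 rises to a double bond. C8-C7, triple on the left-hand side, is double on the right-hand side.

The one changed group stands on C6. In the acetoxy member, C6 carries an acetoxy group, attached through its oxygen. In the tert-butyl member, C6 carries a tert-butyl group, attached through its central carbon. On both sides of each reaction the group sits directly on C6, an atom whose bonds to C1 and C3 change, and next to C1, which takes one of the new bonds.

Only the kind of energy changes; level and medium stay B3LYP-D3(BJ)/def2-SVP and the gas phase; the four numbers rest on the structures optimised at B3LYP-D3(BJ)/def2-SVP, on which the harmonic frequencies are computed at the same level; lower means further towards the negative; at 1.0 kcal/mol or less apart, two reaction energies are too close to call; for both members the reaction energy is taken between the separate, relaxed molecules of the two sides, right-hand side less left-hand side; each free energy is that of ideal gases at 1 atm and 298.15 K; a product that is one molecule has less free motion than the two reactants had, and only the free energy counts that loss of entropy.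

In electronic energy the acetoxy member shows a reaction energy of -69.1 kcal/mol, the tert-butyl member one of -71.7 kcal/mol; the tert-butyl member's reaction energy is the lower of the two, by 2.6 kcal/mol.

The acetoxy member's reaction energy in free energy amounts to -52.2 kcal/mol, the tert-butyl member's to -55.3 kcal/mol, so that the tert-butyl member lies 3.1 kcal/mol lower.

The difference, the tert-butyl member's reaction energy less the acetoxy member's, is what a formal exchange would cost or give: the tert-butyl member's reaction forwards together with the acetoxy member's backwards.

The acetoxy member's reaction energy shifts by +16.9 kcal/mol between electronic energy and free energy; the tert-butyl member's shifts by +16.4 kcal/mol: the difference goes from -2.6 kcal/mol to -3.1 kcal/mol, a change of 0.5 kcal/mol.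

For this class the count runs over 112 pairs, which draw on 157 reactions: 0.4 kcal/mol is the median size of a difference's change, 16.8 kcal/mol that of a reaction energy's shift; in eight pairs out of ten the change is 0.7 kcal/mol or less; 92 pairs can be ranked in electronic energy, and in free energy the ranking is unchanged in 90, reversed in none and lost, as too close, in 2; this pair is one of the pairs counted for the class.

For one more pair from the class, estimate the difference in free energy by the one in electronic energy; eight times out of ten the two lie within 0.7 kcal/mol; in 90 of the 92 ranked pairs the lower member stays the same; a difference changes by 0.4 kcal/mol in the median, a reaction energy on its own shifts by 16.8 kcal/mol: at least twice as much; the accuracy of the harmonic treatment is not what these counts test.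

Held against that rule, this pair's difference changes by 0.5 kcal/mol, within the rule's 0.7 kcal/mol; in electronic energy as in free energy, the lower reaction energy belongs to the tert-butyl member.

How often such an estimate holds was counted on some computed cases of the class; for further cases it may hold less often.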